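Which bonds change when this nitrone meets this alkene, and what sits on the atoms that react?

Start with the groups on the reacting atoms, in the step as drawn: `C=C/[CH:1]=[N+:7](/C)[O-:4].N#CC[CH:8]=[CH2:3]>>C=C[C@@H:1]1[N:7](C)[O:4][C@@H:8](CC#N)[CH2:3]1`. The step drawn here, read from left to right, is a 1,3-dipolar cycloaddition of a nitrone to an alkene.

In the nitrone, C1 carries one hydrogen and a vinyl group and is doubly bonded to N7. N7 carries a methyl group and the formal positive charge, and its other neighbour, O4, carries the formal negative charge. In the alkene, C3 is a methylene end with two hydrogens. C8, its partner in the double bond, carries one hydrogen and a cyanomethyl group, whose cyano group stands one carbon away from C8. Two bonds form: C1-C3 joins the methylene end to the carbon bearing the vinyl group, and O4-C8 joins the oxygen to the carbon bearing the cyanomethyl group. C1-N7 drops to a single bond, and C3-C8 drops to a single bond. The product is neutral at N7 and O4, and its five-membered ring runs through C1, C3, C8, O4 and N7. C1 and C8 are stereocentres in the product, each drawn with a defined configuration.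

Every barrier here is an electronic energy at B3LYP-D3(BJ)/def2-SVP; every barrier is taken from the separated molecules; nothing was optimised in a solvent model: the gas-phase geometries are kept, and the energy in such a model is computed on them as they are. This step's barrier is 9.5 kcal/mol in the gas phase and 14.5 kcal/mol in a conductor-like polarizable continuum model of acetonitrile; the shift with the change of medium is +5.0 kcal/mol. Across the 489 steps counted in this class, the median shift of the barrier is +3.0 kcal/mol; eight of ten lie between +1.6 kcal/mol and +4.4 kcal/mol; this step, itself counted, lies above that span. If a further step of this class is in question, the class's rule gives that step's barrier in the conductor-like model of acetonitrile as the one in the gas phase plus 3.0 kcal/mol, in most cases within 1.4 kcal/mol, the span's greatest distance from the median; such a margin leaves the continuum model's own error aside. Carried out on this step, the rule gives 9.5 kcal/mol plus 3.0 kcal/mol, that is 12.5 kcal/mol, and the calculation in the conductor-like model of acetonitrile has 14.5 kcal/mol; the two lie 2.0 kcal/mol apart, outside the margin; the barrier in the gas phase, left as it is, lies 5.0 kcal/mol from the value computed in the conductor-like model of acetonitrile.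

How often such an estimate holds was counted on some computed cases of the class; for further cases it may hold less often.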